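`[N-:4]=[N+:3]=[O:9].COC[CH:5]=[C:2](C)C>>COC[C@@H:5]1[O:9][N:3]=[N:4][C:2]1(C)C`

`[N-:4]=[N+:3]=[O:9].C[C:2](C)=[CH:5]C1CCCC1>>C[C:2]1(C)[N:4]=[N:3][O:9][C@@H:5]1C1CCCC1`

One class holds both reactions shown: taken from left to right as drawn, either one is a 1,3-dipolar cycloaddition of nitrous oxide to an alkene.

Single change between the two: the group on C5, which is methoxymethyl in the methoxymethyl member and cyclopentyl in the cyclopentyl member. Left-hand side in both: nitrous oxide, a chain of N4, N3 and O9 drawn with a negative charge on N4 and a positive charge on N3, plus a separate alkene with its double bond between C5 and C2. C2 carries two methyl groups; C5 carries one hydrogen and the varied group. Right-hand side in both: one neutral molecule, a five-membered ring running C5, O9, N3, N4, C2 and back to C5. New on the right: O9-C5 and N4-C2, two bonds absent on the left. Gone: the double bonds of C5-C2 and O9-N3, each of which drops to a single bond. The formal charges are gone as well. The varied group stands directly on C5, an atom whose bonds change, on both sides: on the left on an alkene carbon, on the right on the ring carbon bonded to O9. In the methoxymethyl member a methylene carbon joins C5, and the ether oxygen lies beyond it. In the cyclopentyl member one carbon of the cyclopentyl ring joins C5.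

Reaction energies are ranked with their signs, the more negative being the lower, and not ranked at 1.0 kcal/mol or less apart; the four numbers rest on the structures optimised at B3LYP-D3(BJ)/def2-SVP, on which the harmonic frequencies are computed at the same level; the level B3LYP-D3(BJ)/def2-SVP and the gas phase are common to the four reaction energies; both reaction energies are defined alike: the difference between the separate, relaxed molecules of the two sides, with the left-hand side subtracted; each free energy is that of ideal gases at 1 atm and 298.15 K; a product that is one molecule has less free motion than the two reactants had, and only the free energy counts that loss of entropy.

Taken in electronic energy, the reaction energy is -10.6 kcal/mol in the methoxymethyl member's case and -10.0 kcal/mol in the cyclopentyl member's: too close to call, the difference being 0.6 kcal/mol.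

For the reaction energy in free energy the calculation returns 4.8 kcal/mol for the methoxymethyl member and 7.2 kcal/mol for the cyclopentyl member, so that the methoxymethyl member lies 2.4 kcal/mol lower.

Subtracting the methoxymethyl member's reaction energy from the cyclopentyl member's gives the energy of a formal exchange: the cyclopentyl member's reaction forwards, the methoxymethyl member's backwards.

The shifts from electronic energy to free energy are +15.4 kcal/mol (the methoxymethyl member) and +17.2 kcal/mol (the cyclopentyl member); that takes the difference from +0.6 kcal/mol to +2.4 kcal/mol: a change of 1.8 kcal/mol.

Within the class (242 counted pairs from 211 reactions), 0.4 kcal/mol is the median size of a difference's change, 14.5 kcal/mol that of a reaction energy's shift; in eight pairs out of ten the change is 0.9 kcal/mol or less; for the 177 pairs that can be ranked in electronic energy, the ranking in free energy is the same in 162, reversed in none and too close to call in 15; this pair is one of the pairs counted for the class.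

Looking ahead to the next pair of this class, the difference in electronic energy is kept as the estimate in free energy, with 0.9 kcal/mol either way covering eight cases out of ten; in 162 of the 177 ranked pairs the lower member stays the same; one reaction energy alone shifts by 14.5 kcal/mol in the median, at least double the 0.4 kcal/mol of a difference; agreement between the two settings is counted; the accuracy of the harmonic treatment is a separate matter.

This pair: a change of 1.8 kcal/mol in the difference, outside the 0.9 kcal/mol that covers eight pairs in ten; no ranking can be given in electronic energy; in free energy the methoxymethyl member is the lower.

How often such an estimate holds was counted on some computed cases of the class; for further cases it may hold less often.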